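The ring in which the bonds change at the saddle point has six atoms, and the reaction as drawn names them: `C1[CH:9]=[CH:6][CH:3]=[CH:5]1.COC(=O)[C:2](CO)=[CH2:8]>>COC(=O)[C@:2]1(CO)[C@@H:5]2C[C@@H:9]([CH:6]=[CH:3]2)[CH2:8]1`. C9, C6, C3 and C5 belong to the five-membered ring of `C1=CCC=C1`. C8 and C2 are the two carbons of the double bond in `C=C(CO)C(=O)OC`.

Which bonds change on the way from one side to the other? Two bonds form, C9-C8 and C5-C2. C6-C3 rises to a double bond. C9-C6 drops to a single bond, C3-C5 drops to a single bond, and C8-C2 drops to a single bond. C2 carries the methoxycarbonyl group and the hydroxymethyl group on both sides of the arrow. The methylene carbon of the five-membered ring stays out of these changes and bridges C5 and C9 in the product. As drawn, from left to right, this step is a Diels-Alder reaction.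

Where does the saddle point come from, and what shape has it? It is exo, with methoxycarbonyl as the reference group, and s-cis. This saddle point and the minima on both sides were optimised at B3LYP-D3(BJ)/def2-SVP in the gas phase. Every other level here is a single point on those geometries.

How high is the barrier at the geometry's own level? What follows is electronic energy at B3LYP-D3(BJ)/def2-SVP in the gas phase, with each barrier counted from the separated molecules, wherever nothing else is named. Computed in this way, the step has a barrier of 5.6 kcal/mol at B3LYP-D3(BJ)/def2-SVP in the gas phase, in electronic energy, above the separated molecules.

What does each other level give for this saddle point? The natural order runs through the names. The first candidate is the level that leaves the dispersion term out of the name, and there the step has a barrier of 17.0 kcal/mol at B3LYP/def2-SVP//B3LYP-D3(BJ)/def2-SVP in the gas phase, in electronic energy, above the separated molecules. Another functional on the same basis set comes next, with a barrier of 3.3 kcal/mol at PBE0-D3(BJ)/def2-SVP//B3LYP-D3(BJ)/def2-SVP in the gas phase, in electronic energy, above the separated molecules. A change of both functional and basis set closes the row, and the calculation arrives at a barrier of 12.7 kcal/mol at ωB97X-D/6-311+G(d,p)//B3LYP-D3(BJ)/def2-SVP in the gas phase, in electronic energy, above the separated molecules.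

What lies between the two sides once the product has formed? The optimised structures carry a -28.6 kcal/mol reaction energy at B3LYP-D3(BJ)/def2-SVP in the gas phase, in electronic energy, between the separate, relaxed molecules of the two sides. The level that leaves out the dispersion term comes to a -18.2 kcal/mol reaction energy at B3LYP/def2-SVP//B3LYP-D3(BJ)/def2-SVP in the gas phase, in electronic energy, between the separate, relaxed molecules of the two sides. Next in the row stands a -38.6 kcal/mol reaction energy at PBE0-D3(BJ)/def2-SVP//B3LYP-D3(BJ)/def2-SVP in the gas phase, in electronic energy, between the separate, relaxed molecules of the two sides. The row ends with a -29.9 kcal/mol reaction energy at ωB97X-D/6-311+G(d,p)//B3LYP-D3(BJ)/def2-SVP in the gas phase, in electronic energy, between the separate, relaxed molecules of the two sides.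

How large is each shift in the barrier against the geometry's own level, and in which direction does it run? The levels come in the order used above. For the first of them, at B3LYP-D3(BJ)/def2-SVP, in electronic energy, the D3(BJ) dispersion term lowers the barrier, counted from the separated molecules, by 11.4 kcal/mol. The second entry is this: going from B3LYP-D3(BJ)/def2-SVP to PBE0-D3(BJ)/def2-SVP//B3LYP-D3(BJ)/def2-SVP, in electronic energy in the gas phase, lowers the barrier, counted from the separated molecules, by 2.3 kcal/mol. The row closes as follows: going from B3LYP-D3(BJ)/def2-SVP to ωB97X-D/6-311+G(d,p)//B3LYP-D3(BJ)/def2-SVP, in electronic energy in the gas phase, raises the barrier, counted from the separated molecules, by 7.1 kcal/mol.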